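`CC(C)[N:5]=[N+:7]=[N-:3].C[C:4](C)=[CH:8]OC(F)(F)F`

We need two new bonds on the board, N5-C4 and N3-C8, and both are marked in `CC(C)[N:5]=[N+:7]=[N-:3].C[C:4](C)=[CH:8]OC(F)(F)F>>CC(C)[N:5]1[N:7]=[N:3][C@H:8](OC(F)(F)F)[C:4]1(C)C`. None of the drawn bonds breaks outright, while C4-C8 and N5-N7 each drop to a single bond. Reading along the product `CC(C)N1N=N[C@H](OC(F)(F)F)C1(C)C`, we walk round a ring of five atoms.

Now we make one change. We keep `CC(C)N=[N+]=[N-]` as it stands and swap its partner: `C[C:4](C)=[CH:8]OC(F)(F)F` carries the trifluoromethoxy group, and `C[C:4](C)=[CH:8][N+](=O)[O-]` carries the nitro group in its place. In both partners the group stands on C8, an atom that gains a bond in this step, and two methyl groups stand on C4.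

That puts three questions on the board. How high is the barrier with each group? Which of the two new bonds has come further at the transition state? What charge do we find on the atoms that are bonding?

We fix one convention here: unless the sentence names something else, read every energy as electronic energy at ωB97M-V/def2-TZVP on geometries from B3LYP-D3(BJ)/def2-SVP in the gas phase and every barrier as measured from the separated molecules. In the calculation, from the trifluoromethoxy member to the nitro member the barrier in electronic energy above the separated molecules at ωB97M-V/def2-TZVP//B3LYP-D3(BJ)/def2-SVP in the gas phase goes down by 5.1 kcal/mol, from 22.9 kcal/mol to 17.8 kcal/mol. We also have a second pair of barriers to set beside these: the barrier in electronic energy above the separated molecules at B3LYP-D3(BJ)/def2-SVP in the gas phase for the trifluoromethoxy member, 16.7 kcal/mol, is higher than that for the nitro member, 12.4 kcal/mol.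

Now we go to the transition states, with a word on how we read them: the bond orders are of Wiberg's kind, in the IAO basis and the charges are IAO charges, at B3LYP-D3(BJ)/def2-SVP. Where on the path does each one stand? The transition state is early in both members. The group sits on C8, and the new bond at C8 is N3-C8. How does it compare with N5-C4 in the trifluoromethoxy member? N3-C8 and N5-C4 are about equally far along at the transition state of the trifluoromethoxy member. Setting the two members side by side, the two members are about the same in the mean share of their change in bond order that the two forming bonds have made and the synchronicity, all at the transition state. Where does the step end for each? Both close the ring, and the reaction energy in electronic energy between the separate, relaxed molecules of the two sides at ωB97M-V/def2-TZVP//B3LYP-D3(BJ)/def2-SVP in the gas phase for the trifluoromethoxy member, -29.9 kcal/mol, is lower than that for the nitro member, -28.6 kcal/mol.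

That leaves the charges. What sits on C8, the atom that carries the group? The calculation finds that the charge on C8 at the transition state of the trifluoromethoxy member, 0.01 e, is more positive than that at the transition state of the nitro member, -0.14 e. Next door, at the other end of C4-C8, we look at C4: the charge on C4 at the transition state of the nitro member, 0.09 e, is more positive than that at the transition state of the trifluoromethoxy member, 0.06 e. N3 is the atom that bonds to C8, and here the charge on N3 at the transition state of the trifluoromethoxy member, -0.19 e, is more negative than that at the transition state of the nitro member, -0.15 e. Does the charge on N3 go along with the barrier in this pair?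

In this pair the lower barrier in electronic energy above the separated molecules at ωB97M-V/def2-TZVP//B3LYP-D3(BJ)/def2-SVP in the gas phase goes with the less negative charge on N3 at the transition state.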